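Question: in the step `C[C@H](C1CCC1)[c:7]1[n:4][s:1][c:8](=O)[o:9]1>>C[C@H](C1CCC1)[C:7]#[N+:4][S-:1].O=[C:8]=[O:9]`, which bonds are lost, which bonds change their drawn order, and what stands on each side?

As drawn, from left to right, this step is a loss of carbon dioxide from a 1,3,4-oxathiazol-2-one to a nitrile sulfide.

Two bonds have to break, C7-O9 and S1-C8, and the drawing shows no new bond between atoms that were apart. The reactant, `C[C@@H]([c:7]1[n:4][s:1][c:8](=O)[o:9]1)C1CCC1`, is a neutral molecule with a five-membered ring of S1, N4, C7, O9 and C8. C7-O9 joins the ring carbon that bears the side chain to the ring oxygen, and S1-C8 joins the sulfur to the carbonyl carbon. C8 also carries an oxygen outside the ring, drawn with a double bond. Breaking both ring bonds cuts the ring into two separate molecules. One is `O=[C:8]=[O:9]`, made of C8, O9 and that carbonyl oxygen, and in it C8-O9 rises to a double bond. The other is the nitrile sulfide `C[C@@H]([C:7]#[N+:4][S-:1])C1CCC1`, an open chain with S1 as its terminal atom. C7-N4, a ring bond in the reactant, is drawn as a triple bond on the product side. N4 bears a formal positive charge there and S1 a formal negative charge. The side chain on C7 is a stereogenic carbon bearing a methyl group and a cyclobutyl ring.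

Geometries, harmonic frequencies and energies are all computed at B3LYP-D3(BJ)/def2-SVP in the gas phase; the class is one in which one molecule becomes two; both reaction energies are taken between the separate, relaxed molecules of the two sides, the reactant side's energy being taken off the product side's; each species counts as an ideal gas at 1 atm, 298.15 K.

The electronic reaction energy of this step, 15.6 kcal/mol, becomes 2.0 kcal/mol in free energy: the correction amounts to -13.6 kcal/mol.

The entropy term alone comes to -12.3 kcal/mol: two molecules move and turn freely where one did, and what was vibration is now free motion; zero-point energy and thermal enthalpy make up the other -1.3 kcal/mol of the correction.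

Taking every class together, over 8,144 computed steps in which one molecule becomes two, none larger than 24 non-hydrogen atoms, the correction has a median of -15.1 kcal/mol, and four in five lie between -17.1 kcal/mol and -13.3 kcal/mol; so a step of no known class is estimated by its electronic reaction energy less 15.1 kcal/mol, with 2.0 kcal/mol as the margin. That margin comes from the steps counted, most of which lose a small molecule, and does not hold for every class: many steps that split a molecule take off about 18 kcal/mol.

Within the class, over 261 counted steps, the correction has its median at -14.0 kcal/mol; -14.4 kcal/mol to -13.8 kcal/mol holds four of five; the step told here stands over that range.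

With the class known, take 14.0 kcal/mol off a further step's electronic reaction energy to get the one in free energy, with a margin of 0.4 kcal/mol (how far that range reaches from its median); it is the correction's spread that the margin measures: how accurate the reaction energy is at this level is another matter.

On this step the coarser rule gives 0.5 kcal/mol against 2.0 kcal/mol computed: 1.5 kcal/mol apart, inside the coarser rule's margin of 2.0 kcal/mol.

With the class's median instead, 15.6 kcal/mol less 14.0 kcal/mol makes 1.6 kcal/mol, 0.4 kcal/mol away from the computed 2.0 kcal/mol, inside the class's margin of 0.4 kcal/mol; here the class's rule comes nearer; since the class's margin is the longer side of the class's range, a step beyond the end nearer the median can still lie inside that margin.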